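`F[Si:6](F)(F)[CH2:3]/[CH:5]=[CH:7]/Cl`

Notes to self on one saddle point and the many numbers it carries.

Start with the reactant. Si6 carries three fluorines and sits on the methylene carbon C3. C3 is bonded to C5, C5 is joined to C7 by the double bond, and C7 bears the chlorine. So the silicon group and the chlorine stand at opposite ends of a three-carbon chain. C3 keeps two hydrogens throughout, and C5 and C7 keep one each. The step as drawn: `F[Si:6](F)(F)[CH2:3]/[CH:5]=[CH:7]/Cl>>F[Si:6](F)(F)[C@H:7](Cl)[CH:5]=[CH2:3]`. Si6-C3 breaks and Si6-C7 forms. C3-C5 rises to a double bond and C5-C7 drops to a single bond. In the product, C7 bears four different groups: silicon, chlorine, hydrogen and the vinyl group, and C3 is now a methylene end.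

The step drawn here, read from left to right, is a 1,3-silyl shift of an allylsilane.

What I want from this step: How high is the saddle point between these two structures? How far does that height move when the energy is counted as another kind? What do the treatment of low modes and the standard state do to it? And where does the path end relative to the reactant?

A convention comes before any number: barriers are counted from the reactant at its lowest located minimum; unless something else is named they are given in electronic energy, in the gas phase, at ωB97M-V/def2-TZVP//B3LYP-D3(BJ)/def2-SVP.

For the bare height, the calculation has a 50.2 kcal/mol barrier in electronic energy above the reactant at its lowest located minimum at ωB97M-V/def2-TZVP//B3LYP-D3(BJ)/def2-SVP in the gas phase. Everything else in these notes starts from this entry.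

Zero-point energy is the vibrational energy that a molecule keeps even in its lowest vibrational state. That term brings me to a 49.4 kcal/mol barrier in electronic energy with zero-point energy above the reactant at its lowest located minimum at ωB97M-V/def2-TZVP//B3LYP-D3(BJ)/def2-SVP in the gas phase. Going from electronic energy to electronic energy with zero-point energy at B3LYP-D3(BJ)/def2-SVP in the gas phase moves the barrier, counted from the reactant at its lowest located minimum, by 0.8 kcal/mol, which counts as about the same.

Enthalpy is the next kind, and its entry is a 48.9 kcal/mol barrier in enthalpy above the reactant at its lowest located minimum at ωB97M-V/def2-TZVP//B3LYP-D3(BJ)/def2-SVP in the gas phase. Going from electronic energy to enthalpy at B3LYP-D3(BJ)/def2-SVP in the gas phase lowers the barrier, counted from the reactant at its lowest located minimum, by 1.3 kcal/mol.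

Then comes free energy, with a 51.2 kcal/mol barrier in free energy (harmonic, 1 atm) above the reactant at its lowest located minimum at ωB97M-V/def2-TZVP//B3LYP-D3(BJ)/def2-SVP in the gas phase. Going from electronic energy to free energy (harmonic, 1 atm) at B3LYP-D3(BJ)/def2-SVP in the gas phase moves the barrier, counted from the reactant at its lowest located minimum, by 1.0 kcal/mol, which counts as about the same.

Now the low modes get their own treatment, and the entry becomes a 50.5 kcal/mol barrier in free energy (low modes after Grimme, 1 atm) above the reactant at its lowest located minimum at ωB97M-V/def2-TZVP//B3LYP-D3(BJ)/def2-SVP in the gas phase. Going from electronic energy to free energy (low modes after Grimme, 1 atm) at B3LYP-D3(BJ)/def2-SVP in the gas phase moves the barrier, counted from the reactant at its lowest located minimum, by 0.3 kcal/mol, which counts as about the same.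

The standard state is the last thing to change. The harmonic entry now reads as a 51.2 kcal/mol barrier in free energy (harmonic, 1 M) above the reactant at its lowest located minimum at ωB97M-V/def2-TZVP//B3LYP-D3(BJ)/def2-SVP in the gas phase. Its partner with the low-mode treatment is a 50.5 kcal/mol barrier in free energy (low modes after Grimme, 1 M) above the reactant at its lowest located minimum at ωB97M-V/def2-TZVP//B3LYP-D3(BJ)/def2-SVP in the gas phase.

That leaves the far end of the path, the product with silicon on C7.

The step has a reaction energy in electronic energy between the minima at the two ends of the path at B3LYP-D3(BJ)/def2-SVP in the gas phase that comes to 4.7 kcal/mol.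

It also has a reaction energy in electronic energy between the minima at the two ends of the path at ωB97M-V/def2-TZVP//B3LYP-D3(BJ)/def2-SVP in the gas phase that comes to 4.9 kcal/mol.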